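The drawing sets the substrate beside the phthalimide oxyl: `COC(=O)/C=C(C)/C=C/C=C(C)/C=C/C1=C(C)C[CH2:4]CC1(C)C.O=C1c2ccccc2C(=O)[N:1]1[O:9]>>COC(=O)/C=C(C)/C=C/C=C(C)/C=C/C1=C(C)C[CH:4]CC1(C)C.O=C1c2ccccc2C(=O)[N:1]1[OH:9]`. One end of the substrate's chain of alternating double bonds carries the ester group, and the other end carries a six-membered ring. H4 sits on C4, a ring carbon. In the oxyl, O9 stands on N1, which lies between two carbonyl groups. H4 is bonded to C4 on the left and to O9 on the right, so C4-H4 breaks and H4-O9 forms.

As drawn, the step is a hydrogen atom transfer to the phthalimide N-oxyl radical.

What would somebody predict from the drawing alone? The forecaster saw the drawings, the changing bonds, the method and what was asked, and no number. The forecaster reasoned that C4 was not attached to the ring double bond. It expected a plain secondary alkyl radical with no help from the distant chain. The forecaster judged the carbon-hydrogen bond strong and the new oxygen-hydrogen bond noticeably weaker. It expected a transition state with C4-H4 stretched substantially and the hydrogen closer to O9 than to C4.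

The forecaster pictured the barrier as an electronic climb with two corrections. Loss of zero-point energy in the stretching mode should reduce it. A small entropic penalty should add to it, because the partners would be associated. It guessed one value for that barrier and one length for each of the two bonds.

How high is the climb? For the energies, the zero is the two partners' complex, with gas-phase free energy (298 K, 1 atm, low modes after Grimme). OrbMol v2 (a neural network potential) provided both geometries and energies. The potential approximates ωB97M-V/def2-TZVPD. Each electronic energy includes a correction from a small network taught on like steps at the potential's target DFT level. Across the whole step stands a 13.5 kcal/mol reaction energy from one end of the path to the other, the products staying together as one complex. The transfer of H4 has an activation barrier of 22.1 kcal/mol. The blind forecast of 16.0 kcal/mol for the barrier lies 6.1 kcal/mol under the calculated value. The barrier starts from one conformer and arrangement of the partners, and a lower one is not ruled out.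

How far is the breaking bond stretched? The calculation returns C4-H4 at 1.09 Å at the path's start and C4-H4 measuring 1.33 Å at the transition state. The guess of 1.33 Å for C4-H4 is exactly the calculated value.

Does the oxyl's own bond to nitrogen change? The optimised structures have N1-O9 measuring 1.25 Å in the path's first minimum, N1-O9 measuring 1.33 Å at the saddle point and N1-O9 measuring 1.36 Å at the path's end.

And the bond that forms? Here the computed structures show an H4-O9 length of 0.98 Å at the product end and H4-O9 measuring 1.22 Å in the transition state. The guess of 1.20 Å for H4-O9 is 0.02 Å shorter than the calculated value. The thermal terms were taken from the potential without the correction.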